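What the forecaster could see: the structures, the bonds that change, the level, the medium and the question asked. It could see no number of the calculation. So the structures get read first.

The step as drawn: `COC(=O)C[C:7](=O)[C:3]1(C)[CH:5]=[CH:4][CH:1]=[CH:9]1>>COC(=O)C[C:7](=O)[C@@H:5]1[C:3](C)=[CH:9][CH:1]=[CH:4]1`.

The step drawn here, read from left to right, is a [1,5]-sigmatropic shift of an acyl group around a cyclopentadiene ring.

Both sides carry a five-membered carbon ring. On the left, C3 is a quaternary ring carbon: it holds the methyl group and the ketone carbon C7 of the side chain, and its ring neighbours are C5 and C9. The chain runs on from C7 through a methylene group to the methyl ester, and none of that chain changes as drawn. The ring double bonds on the left are C5-C4 and C1-C9. On the right, C7 is bonded to C5, which still holds a hydrogen, and C3 keeps its methyl group. So C7-C5 forms and C7-C3 breaks. In the ring as drawn, C3-C9 and C4-C1 rise to double bonds, while C5-C4 and C1-C9 drop to single bonds.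

From here one would ask how high the climb should be and what the transition state should look like. The forecaster reasoned that the carbonyl carbon could interact with the diene through its low-lying pi system. The forecaster pictured a bridged, three-center transition state with C7 above the bond between the ring carbons C3 and C5. C7 would then sit roughly equidistant from C3 and C5. The forecaster concluded that this bridging should lower the barrier. The transition state should therefore be central, with the two partial bonds nearly alike. The forecaster expected the product to lie somewhat below the reactant, and it reasoned that C7-C3 should then be slightly shorter than C7-C5.

Now the calculation. The energies come under one convention: what follows is electronic energy at M06-2X/def2-TZVP on geometries from B3LYP-D3(BJ)/def2-SVP in the gas phase, with each barrier counted from the reactant at its lowest located minimum, wherever nothing else is named. The path runs in one stage. Across the step the calculation has a reaction energy of -1.9 kcal/mol in electronic energy between the reactant and the product, each at its lowest located minimum at M06-2X/def2-TZVP//B3LYP-D3(BJ)/def2-SVP in the gas phase. Up to the saddle point, the calculation gives a barrier that comes to 29.6 kcal/mol in electronic energy above the reactant at its lowest located minimum at M06-2X/def2-TZVP//B3LYP-D3(BJ)/def2-SVP in the gas phase. The blind forecast of 22.0 kcal/mol for the barrier in electronic energy above the reactant at its lowest located minimum at M06-2X/def2-TZVP//B3LYP-D3(BJ)/def2-SVP in the gas phase was 7.6 kcal/mol too low. That saddle point has a single imaginary frequency of 551i cm-1.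

Next the two partial bonds, the breaking one to begin with. The bond that breaks shows a C7-C3 distance of 1.54 Å at the reactant end of the path and a C7-C3 distance of 1.93 Å at the transition state. The forecast of 2.08 Å for C7-C3 was 0.15 Å too long, which counts as a hit. On the forming side the optimised structure has a C7-C5 distance of 1.53 Å at the product end of the path and a C7-C5 distance of 1.94 Å at the transition state. The forecast of 2.20 Å for C7-C5 was 0.26 Å too long. Side by side, C7-C5 at the transition state, 1.94 Å, and C7-C3, 1.93 Å, are about the same.

Bond orders and charges come next: charges are IAO charges and bond orders are Wiberg bond orders in the IAO basis, at B3LYP-D3(BJ)/def2-SVP. C7 carries 0.40 e on C7 at the reactant end of the path and 0.39 e on C7 at the transition state. C3 carries -0.02 e on C3 at the reactant end of the path and 0.00 e on C3 at the transition state. C5 carries -0.16 e on C5 at the reactant end of the path and -0.16 e on C5 at the transition state.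

In the ring, the transition state has a C3-C9 bond order of 1.31 and a C4-C1 bond order of 1.41. Alongside these stand a C5-C4 bond order of 1.37 and a C1-C9 bond order of 1.46. The partial bonds themselves stand at a C7-C5 bond order of 0.40 and a C7-C3 bond order of 0.42. C7-C5 makes up 48% of the stretching of the two forming and breaking bonds in the imaginary mode, and C7-C3 makes up 52% of the stretching of the two forming and breaking bonds in the imaginary mode.

As for progress, C7-C5 has covered 42% of the way to its product bond order at the transition state, and C7-C3 has covered 56% of the way to its product bond order. On average the two forming and breaking bonds stand at 49% of their change in bond order, with a synchronicity of 0.85 at the transition state. The blind forecast that the transition state would be central holds: the transition state is central.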